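`COC(=O)[N:8]=[N+:1]=[N-:2].C=CCN1C(=O)[CH:4]=[CH:6]C1=O`

Start with the ring in which the bonds change, five atoms running N8, N1, N2, C6, C4, and find them in the drawn reaction, `COC(=O)[N:8]=[N+:1]=[N-:2].C=CCN1C(=O)[CH:4]=[CH:6]C1=O>>C=CCN1C(=O)[C@H:4]2[N:8](C(=O)OC)[N:1]=[N:2][C@H:6]2C1=O`. The step drawn here, read from left to right, is a 1,3-dipolar cycloaddition of an azide to an alkene. Partner A is `COC(=O)[N:8]=[N+:1]=[N-:2]`, which bears N1, N2 and N8, and partner B is `C=CCN1C(=O)[CH:4]=[CH:6]C1=O`, which bears C4 and C6.

Which bonds have to form? Two bonds form: N8-C4 and N2-C6 are the new bonds, and they close the ring. Look also at what the drawing does to the old bonds. N8-N1 drops to a single bond, and C4-C6 drops to a single bond. N1-N2 is drawn double on both sides. What sits on the reacting atoms? N8 carries a methoxycarbonyl group. C4 and C6 each carry one hydrogen and each stand beside a carbonyl group of the imide ring, whose nitrogen bears the allyl group.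

Two questions are now open. How long are the new bonds at the transition state, and has one of them come further than the other? In the optimised structure you find 2.05 Å for N8-C4 and 2.15 Å for N2-C6 at the transition state. For comparison, the path ends with N8-C4 measuring 1.46 Å at the product end of the path and N2-C6 measuring 1.49 Å.

To count progress, you need one definition: by bond order is meant the Wiberg bond order in the IAO basis, by charge the IAO charge, at B3LYP-D3(BJ)/def2-SVP. The calculation has N8-C4 with a bond order of 0.37 at the transition state and N2-C6 with a bond order of 0.36. So which bond has come further? At the transition state, N8-C4 and N2-C6 are about equally far along. How much of the road is covered? The two forming bonds have made 38% of their change in bond order on average at the transition state. And the other bonds of the ring? The same structure has N8-N1 with a bond order of 1.35, C4-C6 with a bond order of 1.44 and N1-N2 with a bond order of 2.16. Where between reactant and product does this point lie? This is an early transition state, and along the path the bonds change in one stage.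

Now the height of the climb. Unless something else is named, an energy here is an electronic energy at ωB97M-V/def2-TZVP on geometries from B3LYP-D3(BJ)/def2-SVP in the gas phase and a barrier is counted from the separated molecules. The calculation gives a barrier that comes to 18.3 kcal/mol above the separated molecules, in electronic energy at ωB97M-V/def2-TZVP//B3LYP-D3(BJ)/def2-SVP in the gas phase.

Which pair of frontier orbitals lies closer, the HOMO of partner A with the LUMO of partner B, or the reverse? The gap from the HOMO of partner A to the LUMO of partner B at B3LYP-D3(BJ)/def2-SVP, 5.3 eV, is smaller than the gap from the HOMO of partner B to the LUMO of partner A at B3LYP-D3(BJ)/def2-SVP, 6.0 eV. What does it cost to bend each partner into shape? The electronic distortion energy of partner A at B3LYP-D3(BJ)/def2-SVP in the gas phase, 24.2 kcal/mol, is larger than that of partner B, 8.3 kcal/mol. Now set that cost against the attraction between the partners. The 24.2 kcal/mol of electronic energy to distort partner A, the 8.3 kcal/mol of electronic energy to distort partner B and the electronic interaction energy of -21.9 kcal/mol between them add up to the barrier of 10.6 kcal/mol in electronic energy above the separated molecules at B3LYP-D3(BJ)/def2-SVP in the gas phase.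

And where does the step end? Its balance is a reaction energy of -27.6 kcal/mol between the separate, relaxed molecules of the two sides, in electronic energy at ωB97M-V/def2-TZVP//B3LYP-D3(BJ)/def2-SVP in the gas phase.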